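`Fc1cc(F)cc([C:3](/[CH:4]=[CH:5]\[CH:9]=[CH2:1])=[CH2:8])c1>>Fc1cc(F)cc([C:3]2=[CH:4][CH:5]=[CH:9][CH2:1][CH2:8]2)c1`

`c1ccc(O[C:3](/[CH:4]=[CH:5]\[CH:9]=[CH2:1])=[CH2:8])cc1>>c1ccc(O[C:3]2=[CH:4][CH:5]=[CH:9][CH2:1][CH2:8]2)cc1`

The two reactions drawn here belong to one class: read from left to right, each is a 6 pi electrocyclic ring closure.

One change between the two structures: the group on C3. The 3,5-difluorophenyl member carries a benzene ring joined straight to C3 through a ring carbon, with a fluorine on each of the two positions meta to that carbon. The phenoxy member carries an oxygen on C3, and that oxygen bears an unsubstituted phenyl ring. Everything else in the two drawings is the same. Each reactant is an open-chain triene, six carbons in the order C8, C3, C4, C5, C9, C1, with double bonds at C3-C8, C5-C4 and C1-C9. C1 and C8 are the two methylene ends of the chain. In both reactions C1-C8 forms, and no bond breaks as drawn. C3-C8 drops to a single bond, C5-C4 drops to a single bond, and C1-C9 drops to a single bond. C4-C3 rises to a double bond, and C9-C5 rises to a double bond. The varied group sits on C3, right next to C8, which is one end of the new bond. The products are six-membered rings, cyclohexadienes with C1 and C8 as neighbouring methylene carbons and the varied group still on C3.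

Every barrier below is an electronic energy in the gas phase; the two barriers have one kind of zero: the reactant at its lowest located minimum; at 1.0 kcal/mol or less a gap counts as too close to call; the geometries come from B3LYP-D3(BJ)/def2-SVP for both levels.

At M06-2X/def2-TZVP, the 3,5-difluorophenyl member has a barrier of 26.6 kcal/mol and the phenoxy member one of 29.5 kcal/mol: the 3,5-difluorophenyl member has the lower one, by 2.9 kcal/mol.

The 3,5-difluorophenyl member comes to a barrier of 26.9 kcal/mol at ωB97M-V/def2-TZVP, the phenoxy member to one of 29.3 kcal/mol; the 3,5-difluorophenyl member's is the lower by 2.4 kcal/mol.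

With the change of level the 3,5-difluorophenyl member's barrier moves by +0.3 kcal/mol and the phenoxy member's by -0.2 kcal/mol; taken as the phenoxy member's barrier less the 3,5-difluorophenyl member's, the gap is +2.9 kcal/mol at M06-2X/def2-TZVP and +2.4 kcal/mol at ωB97M-V/def2-TZVP, a move of 0.5 kcal/mol.

Among 108 counted pairs that 88 reactions of the class form, by size, the median move is 0.2 kcal/mol for a barrier and 0.3 kcal/mol for a gap, and eight gaps of ten move by 0.4 kcal/mol or less; where the gap is called at M06-2X/def2-TZVP, in 64 pairs, the order holds at ωB97M-V/def2-TZVP in 50, turns in none and is too close to call in 14; this pair is among those counted.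

For a further pair of this class, the gap at ωB97M-V/def2-TZVP is estimated as the gap at M06-2X/def2-TZVP, plus or minus 0.4 kcal/mol in eight cases of ten; against a gap's 0.3 kcal/mol, a barrier's own median move is 0.2 kcal/mol: no more; what is counted is how the change of level carries through a pair, not the error of either level.

Worked on this pair: a move of 0.5 kcal/mol, beyond the 0.4 kcal/mol that eight of ten keep; the pair's order holds: the 3,5-difluorophenyl member has the lower barrier at M06-2X/def2-TZVP and at ωB97M-V/def2-TZVP.

How often such an estimate holds was counted on some computed cases of the class; for further cases it may hold less often.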